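The question: along what path does `[BH3-:3][NH3+:8].COCC(C)(C)[CH:7]=[O:2]>>[BH2:3][NH2:8].COCC(C)(C)[CH2:7][OH:2]` run from left to right, and how do the bonds at its reacting atoms change on the way?

On one side stands `[BH3-:3][NH3+:8]`: boron B3 bears a formal negative charge and nitrogen N8 a formal positive charge. B3 carries H3 and two further hydrogens, N8 carries H8 and two further hydrogens, and B3 and N8 are bonded to each other. On the other side stands `COCC(C)(C)[CH:7]=[O:2]`: the aldehyde carbon C7 carries one hydrogen and is double-bonded to the oxygen O2, and next to C7 sits a quaternary carbon with two methyl groups and a methoxymethyl group.

The step drawn here, read from left to right, is a transfer of two hydrogens from an amine borane to a carbonyl group.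

As drawn, H8 goes from N8 to O2 and H3 goes from B3 to C7. Two bonds form, H8-O2 and H3-C7, and two break, H8-N8 and B3-H3, while C7-O2 drops to a single bond. The drawn products are `[BH2:3][NH2:8]`, with neutral B3 and N8, and `COCC(C)(C)[CH2:7][OH:2]`, in which C7 carries the former H3 and O2 carries the former H8.

Throughout, barriers are counted from the complex of the two partners; unless something else is named they are given in electronic energy, in the gas phase, at B3LYP-D3(BJ)/def2-SVP. Likewise, bond orders are Wiberg bond orders in the IAO basis.

Take the hydrogens H8 and H3 and their bonds to N8, O2, B3 and C7: at 25% of the stretch of the path in which the bonds change the electronic energy at B3LYP-D3(BJ)/def2-SVP in the gas phase is 7.7 kcal/mol above the complex of the two partners, with H8-O2 at 1.57 Å (bond order 0.14), H3-C7 at 1.70 Å (0.18), H8-N8 at 1.06 Å (0.75), B3-H3 at 1.25 Å (0.77).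

Where does the transition state lie? The transition state comes at 41% of the stretch of the path in which the bonds change. How high does it stand? The calculation gives a barrier of 9.6 kcal/mol in electronic energy above the complex of the two partners at B3LYP-D3(BJ)/def2-SVP in the gas phase. Beside it stands a barrier of 12.7 kcal/mol in electronic energy above the complex of the two partners at ωB97M-V/def2-TZVP//B3LYP-D3(BJ)/def2-SVP in the gas phase.

How far have the bonds come there on average? Judged by how far the bond changes have come at the transition state, 35% on average (under 40% early, over 60% late), the transition state is early; the per cent of the stretch says where it lies on the way, which is another measure. Which of the two breaking bonds has come further at that point? B3-H3 is further along than H8-N8 at the transition state. And how do the two bonds at H3 compare there? B3-H3 and H3-C7 are about equally far along at the transition state. And the two bonds at H8? At the transition state, H8-O2 and H8-N8 are about equally far along.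

How do H8-O2 and H8-N8 run along the path, together or one after the other? Along the path H8-O2 and H8-N8 change together. Where does each of them reach the midpoint of its change? H8-O2 reaches half of its change at 48% of the stretch of the path in which the bonds change, and H8-N8 reaches half of its change at 49% of that stretch. And where do the two bonds at H3 reach theirs? B3-H3 reaches half of its change at 43% of that stretch, and H3-C7 reaches half of its change at 44% of that stretch. The path has a single stage.

The bonds to read now are H8-O2 and H3-C7, with H8-N8 and B3-H3 beside them: at 98% of the stretch of the path in which the bonds change the electronic energy at B3LYP-D3(BJ)/def2-SVP in the gas phase is 11.7 kcal/mol below the complex of the two partners, with H8-O2 at 0.97 Å (bond order 0.80), H3-C7 at 1.11 Å (0.88), H8-N8 at 1.89 Å (0.08), B3-H3 at 1.95 Å (0.06). The point at 98% of that stretch is not the path's end: its energy stands 4.8 kcal/mol above the minimum at the product end of the path. For the whole step the calculation finds a reaction energy of -16.5 kcal/mol in electronic energy between the minima at the two ends of the path at B3LYP-D3(BJ)/def2-SVP in the gas phase.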